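Which groups sit on or next to the reacting atoms of `C[CH2:3][CH:1](O)[NH:6][CH:8](C)C>>C[C:8](C)=[NH+:6][CH-:1]O.C[CH3:3]`? The reactant `C[CH2:3][CH:1](O)[NH:6][CH:8](C)C` is a secondary amine whose nitrogen, N6, links two carbons and also carries one hydrogen. C1 bears a hydroxyl group, one hydrogen and an ethyl group, attached through its methylene carbon C3. C8 bears two methyl groups and the hydrogen H8, so C8 and its substituents make up an isopropyl group on N6.

Steps of two public data sets, computed anew, with the same pattern of forming, breaking and order-changing bonds between the same elements make up its class.

Which bonds change, and between which named atoms? Two bonds break: C1-C3, which joins the ethyl group to C1, and C8-H8, which holds the hydrogen on the isopropyl carbon. One bond forms: C3-H8. C8-N6 rises to a double bond. All four changes belong to the same step, and one molecule gives two.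

Where do the pieces of the reactant end up? The ethyl group leaves C1 and H8 leaves C8, and the two unite on C3. This gives the small product `C[CH3:3]`, ethane, in which C3 bears the methyl group and three hydrogens, the former H8 among them. Everything else stays in the second product, `CC(C)=[NH+][CH-]O`.

What is new in that second product? C8 now bears its two methyl groups and the double bond to N6. N6 bears its hydrogen and a formal positive charge. C1 bears its hydroxyl group, its hydrogen and a formal negative charge. The two formal charges stand on neighbouring atoms, and the product as drawn is neutral overall.

Electronic energies in the gas phase, barriers from the minimum at the reactant end of the path; both levels on geometries from B3LYP-D3(BJ)/def2-SVP. The barrier of this step: 84.9 kcal/mol at M06-2X/def2-TZVP; 85.2 kcal/mol at ωB97M-V/def2-TZVP; the move, +0.3 kcal/mol. Of its class 79 steps are computed alike: for them that move has a median of +0.4 kcal/mol, and eight of ten lie between -0.1 kcal/mol and +0.8 kcal/mol: this step lies inside that span. A small median move, +0.4 kcal/mol: what counts on a next step of this class computed alike is the allowance, 0.5 kcal/mol around the barrier at M06-2X/def2-TZVP with the median added: it held in eight of ten or more of these steps. This step's own sum, 85.3 kcal/mol, misses its barrier at ωB97M-V/def2-TZVP by 0.1 kcal/mol: within the allowance; with nothing added the two barriers lie 0.3 kcal/mol apart; this step is one of the 79 steps counted.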